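The (methoxycarbonyl)methyl member: `COC(=O)C[C:5]1=[CH:1][C@@H:3]2O[C@H:9]1[CH:8]=[CH:7]2>>COC(=O)C[C:5]#[CH:1].o1[cH:3][cH:7][cH:8][cH:9]1`

The 3,5-difluorophenyl member: `Fc1cc(F)cc([C:5]2=[CH:1][C@@H:3]3O[C@H:9]2[CH:8]=[CH:7]3)c1>>Fc1cc(F)cc([C:5]#[CH:1])c1.o1[cH:3][cH:7][cH:8][cH:9]1`

The two reactions drawn here belong to one class: read from left to right, each is a retro-Diels-Alder loss of an alkyne from a 7-oxanorbornadiene to a furan.

What stays the same in both: the core and everything that happens to it. Each reactant is a six-membered carbon ring bridged across by one oxygen atom. The bridgeheads are C3 and C9, and the oxygen is bonded to both. Two further bridges of two carbons each join them: C1 and C5 on one side, C7 and C8 on the other, each pair drawn with a double bond. C1 carries one hydrogen.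

Two bonds break, C3-C1 and C9-C5, and no bond forms between atoms that were apart. C5-C1, double in the reactant, is a triple bond in the alkyne. C3-C7 and C8-C9 gain double-bond character. C3, C7, C8, C9 and the oxygen make up the furan ring, which is the same unsubstituted furan in both reactions.

The one thing changed is the group on C5, an atom that loses a bond in the reaction: it sits directly on the reacting atoms. In the (methoxycarbonyl)methyl member a methylene carbon is bonded to C5 and carries a methyl ester. In the 3,5-difluorophenyl member a benzene ring is bonded to C5 directly, with a fluorine on each of its two meta carbons. The group leaves with C5 and C1, so the second product is a terminal alkyne bearing that group: the ester-bearing alkyne from the (methoxycarbonyl)methyl member, the difluorophenyl alkyne from the 3,5-difluorophenyl member.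

A gap is called only where it is larger than 1.0 kcal/mol; all barriers here are electronic energies from one level, B3LYP-D3(BJ)/def2-SVP; no structure is optimised anew in the solvent model: the geometries are the gas-phase ones; both members' barriers are counted from the reactant at its lowest located minimum.

For the (methoxycarbonyl)methyl member the barrier in the gas phase is 36.3 kcal/mol, for the 3,5-difluorophenyl member it is 35.0 kcal/mol: the two lie 1.3 kcal/mol apart, and the 3,5-difluorophenyl member has the lower barrier.

The barriers in a conductor-like polarizable continuum model of toluene are 36.7 kcal/mol for the (methoxycarbonyl)methyl member and 35.5 kcal/mol for the 3,5-difluorophenyl member, a gap of 1.2 kcal/mol with the 3,5-difluorophenyl member as the lower.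

Set against the gas phase, the conductor-like model of toluene moves the (methoxycarbonyl)methyl member's barrier by +0.4 kcal/mol and the 3,5-difluorophenyl member's by +0.5 kcal/mol; the gap between the two, counted as the 3,5-difluorophenyl member's barrier less the (methoxycarbonyl)methyl member's, changes from -1.3 kcal/mol to -1.2 kcal/mol, by 0.1 kcal/mol.

For the 202 pairs counted in this class, which 157 reactions make up, barriers move by 0.1 kcal/mol in the median, gaps by 0.1 kcal/mol, each taken without its sign; in eight of ten pairs the gap moves by 0.2 kcal/mol at most; of the 95 pairs whose gap is called in the gas phase, the order in the conductor-like model of toluene is the same in 93, the reverse in none and too close to call in 2; this pair is among those counted.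

As for a further pair of this class, what the gap is in the gas phase serves as the estimate in the conductor-like model of toluene, and eight of ten stay within 0.2 kcal/mol of that; the barriers themselves move no further in this class: 0.1 kcal/mol in the median against 0.1 kcal/mol; these numbers leave aside how near the continuum model comes to the truth.

This pair's gap moves by 0.1 kcal/mol, within the allowance of 0.2 kcal/mol; the 3,5-difluorophenyl member has the lower barrier in the gas phase and in the conductor-like model of toluene alike: the order holds.

How often such an estimate holds was counted on some computed cases of the class; for further cases it may hold less often.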